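`CCO[C:3]1=[CH:9][CH:7]=[CH:1][C:5](C)(C)[S:4]1>>CCO[C:3](/[CH:9]=[CH:7]\[CH:1]=[C:5](C)C)=[S:4]`

`C[C:5]1(C)[CH:1]=[CH:7][CH:9]=[C:3](C2OCCO2)[S:4]1>>C[C:5](C)=[CH:1]/[CH:7]=[CH:9]\[C:3](C1OCCO1)=[S:4]`

The two reactions drawn here belong to one class: read from left to right, each is a six-electron ring opening of a 2H-thiopyran, in which the bond from sulfur to the saturated ring carbon breaks, to an open-chain thiocarbonyl compound with a cis middle double bond.

What stays the same in both reactions is the ring and what happens to it. The ethoxy member and the 1,3-dioxolan-2-yl member each start from a six-membered ring of five carbons and one sulfur, with two double bonds in the ring. From S4 the ring runs through C3, C9, C7 and C1 to C5, the saturated carbon, which carries two methyl groups and closes back to S4. One bond breaks, S4-C5, and no new bond forms between atoms that were apart. S4-C3, C5-C1 and C7-C9 each rise to a double bond, while C1-C7 and C9-C3 each drop to a single bond. The one change is the group on C3. In the ethoxy member C3 carries an ethoxy group through its oxygen; in the 1,3-dioxolan-2-yl member it carries a five-membered ring with two oxygens, joined through the carbon between them. C3 is itself one of the atoms whose bonds change, and it stands next to S4, an end of the breaking bond. Each product is an open chain running from S4 through C3, C9, C7 and C1 to C5, which keeps its two methyl groups.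

Two barriers that lie 1.0 kcal/mol or less apart count as too close to call; a barrier means, for both members, the height above the reactant at its lowest located minimum; both levels are asked on one set of geometries, optimised at B3LYP-D3(BJ)/def2-SVP; electronic energy and the gas phase hold for every barrier here.

For the ethoxy member the barrier at M06-2X/def2-TZVP is 24.4 kcal/mol, for the 1,3-dioxolan-2-yl member it is 31.9 kcal/mol, a gap of 7.5 kcal/mol with the ethoxy member as the lower.

The ethoxy member's barrier stands at 25.4 kcal/mol and the 1,3-dioxolan-2-yl member's at 33.3 kcal/mol at ωB97M-V/def2-TZVP: the two lie 7.9 kcal/mol apart, and the ethoxy member has the lower barrier.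

The ethoxy member's barrier moves by +1.0 kcal/mol from M06-2X/def2-TZVP to ωB97M-V/def2-TZVP, the 1,3-dioxolan-2-yl member's by +1.4 kcal/mol: the gap (the 1,3-dioxolan-2-yl member's barrier less the ethoxy member's) goes from +7.5 kcal/mol to +7.9 kcal/mol and so moves by 0.4 kcal/mol.

With 263 pairs of 242 reactions of this class counted, the median size of a barrier's move is 1.2 kcal/mol, that of a gap's move 0.2 kcal/mol; 0.4 kcal/mol or less holds for eight of ten gaps; 154 of the pairs have a gap that is called at M06-2X/def2-TZVP: at ωB97M-V/def2-TZVP the order is kept in 148 of these, turned round in none and too close to call in 6; the count holds this pair too.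

Turning to a further pair of the class, carry the gap over from M06-2X/def2-TZVP to ωB97M-V/def2-TZVP unchanged and allow 0.4 kcal/mol, which covers eight cases of ten; a barrier by itself moves by 1.2 kcal/mol in the median, at least twice as far as a gap (0.2 kcal/mol); what is counted is how the change of level carries through a pair, not the error of either level.

This pair's gap moves by 0.4 kcal/mol, within the 0.4 kcal/mol that eight of ten keep; the ethoxy member has the lower barrier at M06-2X/def2-TZVP and at ωB97M-V/def2-TZVP alike: the order holds.

How often such an estimate holds was counted on some computed cases of the class; for further cases it may hold less often.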